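`CC(C)O[C@@H:4]([CH:5]=[CH2:8])[O:6][C:1](C(F)(F)F)=[NH:9]`

How high is the barrier of this step, and how far does the number differ from level to level?

The ring comes first: at the saddle point, six reacting atoms, N9, C1, O6, C4, C5 and C8, form the ring in which the bonds change, and that ring is a chair. Here is the step as drawn: `CC(C)O[C@@H:4]([CH:5]=[CH2:8])[O:6][C:1](C(F)(F)F)=[NH:9]>>CC(C)O/[CH:4]=[CH:5]\[CH2:8][NH:9][C:1](C(F)(F)F)=[O:6]`. Read the reactant atom by atom. C4 carries an isopropyloxy group, O6 and C5, and C5 is double-bonded to C8. O6 is joined to C1, which carries the trifluoromethyl group and a double bond to N9. Going across to the product, N9-C8 forms and O6-C4 breaks. C1-O6 rises to a double bond and N9-C1 drops to a single bond. C4-C5 rises to a double bond and C5-C8 drops to a single bond.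

As drawn, from left to right, this step is a [3,3]-sigmatropic rearrangement of an allylic imidate to an amide (the Overman type).

The saddle point and the minima on both sides were optimised at B3LYP-D3(BJ)/def2-SVP in gas phase, and every other level here is a single point on those geometries. What does each of those levels do to the barrier? How high is the barrier at each? And what becomes of the reaction energy? One convention comes before any number: unless something else is named, an energy here is an electronic energy at B3LYP-D3(BJ)/def2-SVP in the gas phase and a barrier is counted from the reactant at its lowest located minimum.

Take the levels one name at a time. Going from B3LYP-D3(BJ)/def2-SVP to B3LYP/6-31G(d)//B3LYP-D3(BJ)/def2-SVP, in electronic energy in the gas phase, moves the barrier, counted from the reactant at its lowest located minimum, by 0.4 kcal/mol: the two values count as about the same. Next, going from B3LYP-D3(BJ)/def2-SVP to B3LYP-D3(BJ)/def2-TZVP//B3LYP-D3(BJ)/def2-SVP, in electronic energy in the gas phase, lowers the barrier, counted from the reactant at its lowest located minimum, by 2.4 kcal/mol. Last, going from B3LYP-D3(BJ)/def2-SVP to M06-2X/def2-TZVP//B3LYP-D3(BJ)/def2-SVP, in electronic energy in the gas phase, raises the barrier, counted from the reactant at its lowest located minimum, by 7.5 kcal/mol.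

Now the barriers themselves, in the same order, starting from the level of the geometries. The optimised structures give a barrier of 22.7 kcal/mol at B3LYP-D3(BJ)/def2-SVP in the gas phase, in electronic energy, above the reactant at its lowest located minimum. The first single point carries a barrier of 23.1 kcal/mol at B3LYP/6-31G(d)//B3LYP-D3(BJ)/def2-SVP in the gas phase, in electronic energy, above the reactant at its lowest located minimum. The next one has a barrier of 20.3 kcal/mol at B3LYP-D3(BJ)/def2-TZVP//B3LYP-D3(BJ)/def2-SVP in the gas phase, in electronic energy, above the reactant at its lowest located minimum. The final one comes to a barrier of 30.2 kcal/mol at M06-2X/def2-TZVP//B3LYP-D3(BJ)/def2-SVP in the gas phase, in electronic energy, above the reactant at its lowest located minimum.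

The product side remains, taken in that same order. From the optimised structures comes a -20.8 kcal/mol reaction energy at B3LYP-D3(BJ)/def2-SVP in the gas phase, in electronic energy, between the reactant and the product, each at its lowest located minimum. The first single point carries a -20.5 kcal/mol reaction energy at B3LYP/6-31G(d)//B3LYP-D3(BJ)/def2-SVP in the gas phase, in electronic energy, between the reactant and the product, each at its lowest located minimum. The next one has a -20.1 kcal/mol reaction energy at B3LYP-D3(BJ)/def2-TZVP//B3LYP-D3(BJ)/def2-SVP in the gas phase, in electronic energy, between the reactant and the product, each at its lowest located minimum. The final one comes to a -16.0 kcal/mol reaction energy at M06-2X/def2-TZVP//B3LYP-D3(BJ)/def2-SVP in the gas phase, in electronic energy, between the reactant and the product, each at its lowest located minimum.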